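Which bonds have to be made and broken to get from the left side to the right side of `CCO[C:4]1=[CH:9][C:5](=O)[C@H:1]1C#N>>CCO/[C:4]([CH:9]=[C:5]=O)=[CH:1]/C#N`?

Start with the bond that breaks: C5-C1 has to break, and no pair of atoms unbonded in the reactant ends up bonded. What has to be made are two double bonds on links that already exist: C5-C9 rises to a double bond and C4-C1 rises to a double bond, while C9-C4 drops to a single bond.

The step drawn here, read from left to right, is an electrocyclic ring opening of a cyclobutenone to a vinylketene.

Now take the reactant as drawn. It holds a four-membered ring of four carbon atoms, linked in the sequence C1, C4, C9, C5 and back to C1. The ring double bond joins C4 and C9. C5 is the ring carbonyl carbon: it bears an oxygen by a double bond outside the ring, and its ring neighbours are C9 and C1. C4 bears the ethoxy group through the ethoxy oxygen, and C9 bears one hydrogen. C1 is the stereocentre of the molecule as drawn, with one hydrogen, the cyano group, and C4 and C5 as its ring neighbours. C5-C1 thus joins the carbonyl carbon to the carbon with the cyano group, and it lies opposite C9-C4 in the ring. All four ring bonds stand among the bonds that change. The ethoxy group and the cyano group stay attached to their ring carbons.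

The product is an open chain. New in it is the ketene unit, in which C5 bears its oxygen and C9 by double bonds, and the double bond C4-C1, which gives C1 the cyano group, one hydrogen and a link to C4 as its three substituents. The new double bond is drawn with a defined geometry, with the ethoxy group trans to the cyano group.

Both barriers count from the minimum at the reactant end of the path, at B3LYP-D3(BJ)/def2-SVP, with geometries and harmonic frequencies of that level, as an ideal gas at 298.15 K and 1 atm; in this class one molecule passes through the saddle point.

A Gibbs free energy of activation adds to the electronic barrier the changes in zero-point energy, thermal enthalpy and, times minus the temperature, entropy.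

18.4 kcal/mol in electronic energy, 17.1 kcal/mol in free energy: a correction of -1.3 kcal/mol.

Over 96 counted reactions of the class: a median of -1.4 kcal/mol, -2.0 kcal/mol to -1.0 kcal/mol for four in five; here it lies inside that range.

A margin of 0.6 kcal/mol around the electronic barrier less 1.4 kcal/mol took in at least four in five of these reactions: keep it for a further reaction.

For this reaction the median correction gives 17.0 kcal/mol, the computed barrier 17.1 kcal/mol: a gap of 0.1 kcal/mol, inside the margin.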